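The methoxy member: `N#CC[N:6]=[N+:4]=[N-:8].CO[C:7](C)=[CH2:3]>>CO[C@:7]1(C)[N:6](CC#N)[N:4]=[N:8][CH2:3]1`. The methyl member: `N#CC[N:6]=[N+:4]=[N-:8].C[C:7](C)=[CH2:3]>>C[C:7]1(C)[N:6](CC#N)[N:4]=[N:8][CH2:3]1`. Taken from left to right as drawn, each of the two reactions is a 1,3-dipolar cycloaddition of an azide to an alkene.

The methoxy member and the methyl member share one azide on the left-hand side: a chain of three nitrogen atoms, N6, N4 and N8, with a cyanomethyl group on N6, a positive formal charge on N4 and a negative one on N8. Its partner in each is an alkene whose double bond joins C7 to the methylene end C3. On the right-hand side of each stands a single molecule with a ring of five atoms: N6, N4, N8, C3 and C7. Two bonds form, N6-C7 and N8-C3. C7-C3 drops to a single bond, and N6-N4 drops to a single bond. The formal charges on N4 and N8 are gone. The one group that is changed stands on C7: the methoxy member has a methoxy group there, bonded through its oxygen atom, and the methyl member has a methyl group. On the left-hand side this group sits on an atom of the alkene double bond. On the right-hand side it sits on the ring atom C7, which bears the new bond to N6.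

A reaction energy is, for both members, the difference between the separate, relaxed molecules of the two sides, left-hand side subtracted from right-hand side; the same structures, those optimised in the gas phase, are used in both media; the reaction energies compared are electronic ones, from the single level B3LYP-D3(BJ)/def2-SVP; two reaction energies within 1.0 kcal/mol of each other are too close to call; otherwise the more negative one is named as the lower. The methoxy member's reaction energy in the gas phase amounts to -30.1 kcal/mol, the methyl member's to -30.1 kcal/mol: to the tenth the two values agree, too close to call. The reaction energies in a conductor-like polarizable continuum model of acetonitrile are -30.7 kcal/mol (the methoxy member) and -32.1 kcal/mol (the methyl member); the two differ by 1.4 kcal/mol, with the methyl member the lower. Run the methyl member's reaction forwards and the methoxy member's backwards, on paper: the energy of that exchange is the methyl member's reaction energy less the methoxy member's. The step from the gas phase to the conductor-like model of acetonitrile changes the reaction energy of the methoxy member by -0.6 kcal/mol and that of the methyl member by -2.0 kcal/mol; that takes the difference from 0.0 kcal/mol to -1.4 kcal/mol: a change of 1.4 kcal/mol. From 758 reactions of this class 837 pairs were formed and counted: signs aside, the median is 1.0 kcal/mol for a reaction energy's shift and 0.5 kcal/mol for a difference's change, and 1.3 kcal/mol bounds the change in eight pairs out of ten; ranking is possible in the gas phase for 574 pairs: in the conductor-like model of acetonitrile the ranking comes out the same in 505, opposite in 8, too close to call in 61; this pair is one of the pairs counted for the class. If a pair is a new one of this class, no correction is applied: the difference in the gas phase is taken over in the conductor-like model of acetonitrile, and eight times out of ten that misses by 1.3 kcal/mol or less; the ranking is kept in 505 of 574 ranked pairs; for a single reaction energy the median shift is 1.0 kcal/mol: at least twice a difference's 0.5 kcal/mol; whether the continuum model is right in itself, these counts do not say. The rule, applied to this pair, misses by 1.4 kcal/mol, outside the 1.3 kcal/mol allowed; and a ranking is possible in the conductor-like model of acetonitrile (the methyl member lower) but not in the gas phase.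

How often such an estimate holds was counted on some computed cases of the class; for further cases it may hold less often.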